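Let's put the step on the board and read it slowly: `CO[C:9](=[CH2:4])[CH-:1][N+:5]#[C:6]c1ccccc1>>CO[C:9]1=[CH:1][N:5]=[C:6](c2ccccc2)[CH2:4]1`. On the left, C6 carries the phenyl group and is triply bonded to N5, which holds the formal positive charge. Next to N5 stands C1, a carbon with one hydrogen and the formal negative charge. C1 is bonded to C9, and C9 carries the methoxy group. C9 is doubly bonded to C4, a methylene end. So the two ends of this chain are C6 and C4, with N5, C1 and C9 between them. On the right those two ends are joined. We count the ring in the drawn product and find five members, one of them nitrogen.

C6-C4 forms, and it is the one new bond in the drawing. C1-C9 rises to a double bond. C9-C4 drops to a single bond. C6-N5 is drawn triple on the left and double on the right. The step drawn here, read from left to right, is a 1,5-electrocyclisation of a C-vinyl nitrile ylide.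

Our questions are plain. How high is the barrier of this step? How much does that height depend on the kind of energy we quote? And where does the step end?

We need a convention before we can talk about heights: unless something else is named, barriers are counted from the reactant at its lowest located minimum and given in electronic energy, in the gas phase, at ωB97M-V/def2-TZVP//B3LYP-D3(BJ)/def2-SVP. On that footing the calculation finds an 11.2 kcal/mol barrier in electronic energy above the reactant at its lowest located minimum at ωB97M-V/def2-TZVP//B3LYP-D3(BJ)/def2-SVP in the gas phase.

Now we walk through the kinds of energy. With zero-point energy in the count, the step has an 11.0 kcal/mol barrier in electronic energy with zero-point energy above the reactant at its lowest located minimum at ωB97M-V/def2-TZVP//B3LYP-D3(BJ)/def2-SVP in the gas phase. The enthalpy of activation is the enthalpy of the saddle point minus the enthalpy of the reactant, which brings thermal terms into the difference. For this step we write down a 10.4 kcal/mol barrier in enthalpy above the reactant at its lowest located minimum at ωB97M-V/def2-TZVP//B3LYP-D3(BJ)/def2-SVP in the gas phase.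

Free energy comes next, and we begin with all modes treated as harmonic. The same saddle point then gives a 12.8 kcal/mol barrier in free energy (harmonic, 1 atm) above the reactant at its lowest located minimum at ωB97M-V/def2-TZVP//B3LYP-D3(BJ)/def2-SVP in the gas phase. Setting the two kinds side by side, the barrier, counted from the reactant at its lowest located minimum, rises by 1.6 kcal/mol when free energy (harmonic, 1 atm) takes the place of electronic energy at B3LYP-D3(BJ)/def2-SVP in the gas phase. Switching the standard state, the calculation arrives at a 12.8 kcal/mol barrier in free energy (harmonic, 1 M) above the reactant at its lowest located minimum at ωB97M-V/def2-TZVP//B3LYP-D3(BJ)/def2-SVP in the gas phase.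

Now we take up the low modes, and the step carries an 11.9 kcal/mol barrier in free energy (low modes after Grimme, 1 atm) above the reactant at its lowest located minimum at ωB97M-V/def2-TZVP//B3LYP-D3(BJ)/def2-SVP in the gas phase. With the other standard state, we write an 11.9 kcal/mol barrier in free energy (low modes after Grimme, 1 M) above the reactant at its lowest located minimum at ωB97M-V/def2-TZVP//B3LYP-D3(BJ)/def2-SVP in the gas phase.

Now the end of the path. The step has a reaction energy that comes to -39.1 kcal/mol in electronic energy between the minima at the two ends of the path at B3LYP-D3(BJ)/def2-SVP in the gas phase. It has a reaction energy that comes to -45.0 kcal/mol in electronic energy between the minima at the two ends of the path at ωB97M-V/def2-TZVP//B3LYP-D3(BJ)/def2-SVP in the gas phase.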